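`[BH3-:3][NH3+:9].COC[C:5](c1ccoc1)=[O:6]>>[BH2:3][NH2:9].COC[C@H:5](c1ccoc1)[OH:6]`

`[BH3-:3][NH3+:9].COC[C:5](c1ccncc1)=[O:6]>>[BH2:3][NH2:9].COC[C@@H:5](c1ccncc1)[OH:6]`

Taken from left to right as drawn, the one reaction is a transfer of two hydrogens from an amine borane to a carbonyl group and so is the other.

Apart from the configuration drawn at C5 of the alcohol, which is arbitrary, one thing differs between the two drawings: where the 3-furyl member has a 3-furyl group, the 4-pyridyl member has a 4-pyridyl group. The 3-furyl group is a five-membered ring with one ring oxygen; the 4-pyridyl group is a six-membered ring with one ring nitrogen.

Left-hand side, both members: two separate molecules. One is the amine borane, with H3 on B3, H9 on N9, and a formal minus charge on B3 and a formal plus charge on N9. The other is the ketone, with C5 double-bonded to O6 and the ring on C5. Right-hand side, both members: again two molecules, an uncharged boron-nitrogen compound made of B3, N9 and their remaining hydrogens, and the alcohol, with the former H3 on C5 and the former H9 on O6.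

New on the right: H3-C5 and H9-O6 form. Gone from the left: B3-H3 and H9-N9 break. C5-O6 drops to a single bond.

Where the changed group sits: it is bonded to C5 on both sides, straight on an atom whose bonds change. O6 is next to C5, which puts the ring two bonds from O6. B3 and N9 stand in the other molecule on both sides.

Either member's reaction energy is a difference between the separate, relaxed molecules of the two sides: right-hand side less left-hand side; structures are not part of the comparison: reactants and products are those optimised at B3LYP-D3(BJ)/def2-SVP for both levels; a difference of 1.0 kcal/mol or less is too close to call; above that, the lower reaction energy is the more negative or less positive one; what is compared throughout is the electronic reaction energy in the gas phase.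

For the reaction energy at B3LYP-D3(BJ)/def2-SVP the calculation returns -16.3 kcal/mol for the 3-furyl member and -21.5 kcal/mol for the 4-pyridyl member, so that the 4-pyridyl member lies 5.2 kcal/mol lower.

At B3LYP-D3(BJ)/def2-TZVP the 3-furyl member shows a reaction energy of -17.1 kcal/mol, the 4-pyridyl member one of -22.7 kcal/mol: the 4-pyridyl member is lower in reaction energy by 5.6 kcal/mol.

Run the 4-pyridyl member's reaction forwards and the 3-furyl member's backwards, on paper: the energy of that exchange is the 4-pyridyl member's reaction energy less the 3-furyl member's.

The step from B3LYP-D3(BJ)/def2-SVP to B3LYP-D3(BJ)/def2-TZVP changes the reaction energy of the 3-furyl member by -0.8 kcal/mol and that of the 4-pyridyl member by -1.2 kcal/mol; that takes the difference from -5.2 kcal/mol to -5.6 kcal/mol: a change of 0.4 kcal/mol.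

Within the class (271 counted pairs from 249 reactions), the median shift of a reaction energy is 0.5 kcal/mol in size, the median change of a difference 0.4 kcal/mol; eight in ten differences change by 1.0 kcal/mol or less; for the 198 pairs that can be ranked at B3LYP-D3(BJ)/def2-SVP, the ranking at B3LYP-D3(BJ)/def2-TZVP is the same in 187, reversed in none and too close to call in 11; that count includes this pair.

For one more pair from the class, the difference at B3LYP-D3(BJ)/def2-SVP is kept as the estimate at B3LYP-D3(BJ)/def2-TZVP, with 1.0 kcal/mol either way covering eight cases out of ten; in 187 of the 198 ranked pairs the lower member stays the same; one reaction energy alone shifts by 0.5 kcal/mol in the median, more than the 0.4 kcal/mol of a difference but short of double; the counts compare one setting with the other and give no verdict on either level.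

In this pair the difference changes by 0.4 kcal/mol, within the rule's 1.0 kcal/mol; at B3LYP-D3(BJ)/def2-SVP as at B3LYP-D3(BJ)/def2-TZVP, the lower reaction energy belongs to the 4-pyridyl member.

How often such an estimate holds was counted on some computed cases of the class; for further cases it may hold less often.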